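In `C[CH:9]([NH:1][CH2:6]N)[CH:2](O)O>>C[CH-:9]/[NH+:1]=[CH:6]/N.O[CH2:2]O`, C2-H6 forms, C2-C9 breaks and C6-H6 breaks. The steps of one class all share one pattern of changing bonds between the same elements; in this step a carbon-hydrogen bond forms, a carbon-carbon bond breaks, a carbon-hydrogen bond breaks and a carbon-nitrogen single bond becomes a double bond; the members are steps that start from one molecule, taken from two public data sets and computed anew. The class takes in which changing bonds share an atom and leaves out all else in a structure; in size the members go up to 10 non-hydrogen atoms.

The reactant `C[CH:9]([NH:1][CH2:6]N)[CH:2](O)O` is a single open-chain molecule with no ring. C2, at one end of the reacting stretch, bears two hydroxyl groups and one hydrogen and is joined to C9. C9 bears a methyl group and one hydrogen and is joined to N1, a secondary amine nitrogen with one hydrogen of its own. N1 is joined to C6, which bears an amino group, one further hydrogen and H6. H6 is thus bonded to a carbon at the other end of the stretch from C2, with C9 and N1 between the two carbons. The step yields two molecules. One is methanediol, `O[CH2:2]O`, in which C2 bears the former H6 in the place once taken by C9, beside its two hydroxyl groups and its hydrogen. The other is `C[CH-:9]/[NH+:1]=[CH:6]/N`, drawn with a double bond between N1 and C6. In it C9 bears the methyl group, one hydrogen and a formal negative charge, N1 bears one hydrogen and a formal positive charge, and C6 bears the amino group and one hydrogen.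

In this class one molecule passes through the saddle point; level, geometries and harmonic frequencies: B3LYP-D3(BJ)/def2-SVP; an ideal gas, 298.15 K, 1 atm; barriers count from the minimum at the reactant end of the path. Three terms lead from the electronic barrier to the free energy of activation: zero-point energy, thermal enthalpy, and minus the temperature times the entropy, each as a change. For this step the calculation gives 81.1 kcal/mol in electronic energy and 75.2 kcal/mol in free energy: its correction is -5.9 kcal/mol. The entropy term alone comes to -0.8 kcal/mol: a single molecule keeps its translation and nearly all its rotation on the way to the saddle point. Among 69 steps of this class the correction runs from -7.3 kcal/mol to -4.1 kcal/mol in four cases of five, with -6.3 kcal/mol as its median; the step told here lies inside that range. For a further step of the class: its electronic barrier less 6.3 kcal/mol, margin 2.2 kcal/mol: enough in at least four of five counted steps. Tried on this step: 81.1 kcal/mol with 6.3 kcal/mol taken off comes to 74.8 kcal/mol; the calculation gives 75.2 kcal/mol: 0.4 kcal/mol off, inside the margin. B3LYP-D3(BJ)/def2-SVP puts this step's electronic barrier too low: on the same geometries ωB97M-V/def2-TZVP gives 89.8 kcal/mol.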